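`CC(C)C[C:2]1=[C:4](C)[CH2:1][O:8][C:3](=O)[CH2:5]1`

Notes to self on this lactone. C2 carries an isobutyl group and C4 carries a methyl group, and these two carbons share the ring double bond. C1 is a methylene next to C4 and is bonded to the ring oxygen O8. C5 is a methylene next to C2 and is bonded to the carbonyl carbon C3. The ring is six-membered.

As drawn: `CC(C)C[C:2]1=[C:4](C)[CH2:1][O:8][C:3](=O)[CH2:5]1>>CC(C)C[C:2]([C:4](C)=[CH2:1])=[CH2:5].O=[C:3]=[O:8]`.

As drawn, from left to right, this step is a retro-hetero-Diels-Alder loss of carbon dioxide from a 3,6-dihydro-2-pyranone to a diene.

Reading the drawing: C5-C3 and C1-O8 break, C5-C2 and C4-C1 rise to double bonds, O8-C3 rises to a double bond, and C2-C4 drops to a single bond.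

The forecaster reasoned that the methyl and isobutyl groups would lend slight stabilization to the partly broken bonds. That should put the barrier somewhat below that of the parent lactone. The forecaster argued that both sigma bonds would have to be largely broken before the strong second carbonyl pi bond of carbon dioxide and the diene conjugation were gained, so that the barrier should stay high.

The forecaster thought that the loss of a carbon-oxygen and a carbon-carbon single bond would be nearly compensated by the new carbon-carbon pi bond and the strong carbonyl pi bond. The conjugated, alkyl-substituted diene should add a small extra stabilization, which would leave the electronic change slightly downhill.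

For the numbers, the level is ωB97M-V/def2-TZVP//B3LYP-D3(BJ)/def2-SVP in the gas phase and the energies are given in electronic energy, unless something else is named; a barrier is counted from the reactant at its lowest located minimum.

The saddle point stands at a 44.9 kcal/mol barrier in electronic energy above the reactant at its lowest located minimum at ωB97M-V/def2-TZVP//B3LYP-D3(BJ)/def2-SVP in the gas phase.

The blind forecast of 32.0 kcal/mol for the barrier in electronic energy above the reactant at its lowest located minimum at ωB97M-V/def2-TZVP//B3LYP-D3(BJ)/def2-SVP in the gas phase came out 12.9 kcal/mol too low.

Zero-point energy is the next term, and with it the climb comes to a 42.6 kcal/mol barrier in electronic energy with zero-point energy above the reactant at its lowest located minimum at ωB97M-V/def2-TZVP//B3LYP-D3(BJ)/def2-SVP in the gas phase. Enthalpy gives a 42.6 kcal/mol barrier in enthalpy above the reactant at its lowest located minimum at ωB97M-V/def2-TZVP//B3LYP-D3(BJ)/def2-SVP in the gas phase.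

The free energy of activation is the gap in Gibbs free energy between the transition state and the reactant, the quantity that enters the rate constant.

The harmonic treatment gives a 42.7 kcal/mol barrier in free energy (harmonic, 1 atm) above the reactant at its lowest located minimum at ωB97M-V/def2-TZVP//B3LYP-D3(BJ)/def2-SVP in the gas phase. Switching the standard state gives a 42.7 kcal/mol barrier in free energy (harmonic, 1 M) above the reactant at its lowest located minimum at ωB97M-V/def2-TZVP//B3LYP-D3(BJ)/def2-SVP in the gas phase. Treating the low modes separately brings a 42.7 kcal/mol barrier in free energy (low modes after Grimme, 1 atm) above the reactant at its lowest located minimum at ωB97M-V/def2-TZVP//B3LYP-D3(BJ)/def2-SVP in the gas phase, and with the standard state switched as well the entry is a 42.7 kcal/mol barrier in free energy (low modes after Grimme, 1 M) above the reactant at its lowest located minimum at ωB97M-V/def2-TZVP//B3LYP-D3(BJ)/def2-SVP in the gas phase.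

Now the zero of the count. A second zero lies where the path itself starts, and from there the saddle point stands at a 43.9 kcal/mol barrier in electronic energy above the minimum at the reactant end of the path at ωB97M-V/def2-TZVP//B3LYP-D3(BJ)/def2-SVP in the gas phase.

Last, where the step leads. The path ends on a reaction energy of -0.2 kcal/mol in electronic energy between the minima at the two ends of the path at ωB97M-V/def2-TZVP//B3LYP-D3(BJ)/def2-SVP in the gas phase. The same two minima show a reaction energy of -0.1 kcal/mol in electronic energy between the minima at the two ends of the path at B3LYP-D3(BJ)/def2-SVP in the gas phase. The two sides show a reaction energy of 3.5 kcal/mol in electronic energy between the separate, relaxed molecules of the two sides at ωB97M-V/def2-TZVP//B3LYP-D3(BJ)/def2-SVP in the gas phase.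

The blind forecast of -2.0 kcal/mol for the reaction energy in electronic energy between the separate, relaxed molecules of the two sides at ωB97M-V/def2-TZVP//B3LYP-D3(BJ)/def2-SVP in the gas phase came out 5.5 kcal/mol too low.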